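Student: When this isocyanide meets this tetrazine, which bonds change, and what does the path look like?

Tutor: Let us begin at the reactant end of the path, with the two partners as they are drawn: `c1coc([N+:9]#[C-:7])n1.C[c:8]1[n:11][n:10][c:2](C)[n:6][n:3]1>>C[C@@:8]12/[C:7](=[N:9]\c3ncco3)[C@@:2](C)([N:10]=[N:11]1)[N:6]=[N:3]2`.

As drawn, from left to right, this step is a [4+1] cycloaddition of an isocyanide to a 1,2,4,5-tetrazine.

Take the isocyanide. C7 is its terminal carbon, with a formal negative charge, and it is joined to N9, which has a formal positive charge. N9 also links this group to a five-membered ring holding one oxygen and one nitrogen. Now take the tetrazine. Its six-membered ring has C8 and C2 opposite each other, each bearing a methyl group, and four nitrogens in the other positions: N3 is bonded to N6 on one side, and N10 to N11 on the other.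

Compare this with the product. Two bonds form, C7-C8 and C7-C2, and both of them end on the same carbon, so C7 becomes a one-atom bridge between C8 and C2. Each of those two ring carbons carries four single bonds in the product: to C7, to its methyl group and to two ring nitrogens. C8-N3 and C8-N11 drop to single bonds, and so do N6-C2 and C2-N10. N3-N6 and N10-N11 rise to double bonds. C7-N9 is drawn triple in the isocyanide and double in the product.

We need two conventions for the numbers. The bond orders are of Wiberg's kind, in the IAO basis. Unless something else is named, an energy here is an electronic energy at B3LYP-D3(BJ)/def2-SVP in the gas phase, and a barrier is counted from the complex of the two partners.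

How far from C8 and from C2 does C7 stand at a point on the climb? At 24% of the stretch of the path in which the bonds change the electronic energy at B3LYP-D3(BJ)/def2-SVP in the gas phase is 16.4 kcal/mol above the complex of the two partners, with C7-C8 at 2.38 Å (bond order 0.11), C7-C2 at 2.40 Å (0.11).

Where does the transition state lie? The transition state comes at 50% of the stretch of the path in which the bonds change.

How high is the barrier there? The calculation finds a barrier in electronic energy above the complex of the two partners at B3LYP-D3(BJ)/def2-SVP in the gas phase that comes to 22.7 kcal/mol. Right beside it stands a barrier in electronic energy above the complex of the two partners at ωB97M-V/def2-TZVP//B3LYP-D3(BJ)/def2-SVP in the gas phase that comes to 24.5 kcal/mol.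

How far have the two forming bonds changed at that transition state? The two forming bonds have made 41% of their change in bond order at the transition state, on average: by that measure (under 40% early, over 60% late) it is central; where it lies on the way, in per cent of the stretch, is another measure. Along the path the bonds change in one stage.

Now return to C7, and to its distances from C8 and C2, at the last point of our walk. At 99% of the stretch of the path in which the bonds change the electronic energy at B3LYP-D3(BJ)/def2-SVP in the gas phase is 2.3 kcal/mol above the complex of the two partners, with C7-C8 at 1.61 Å (bond order 0.84), C7-C2 at 1.60 Å (0.84).

The point at 99% of that stretch is not the path's end: its energy stands 7.6 kcal/mol above the minimum at the product end of the path. The calculation gives a reaction energy of -5.3 kcal/mol in electronic energy between the minima at the two ends of the path at B3LYP-D3(BJ)/def2-SVP in the gas phase.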